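An ethyl group sits on the diazo carbon and a dimethylamino group on one carbon of the alkene in the reaction as drawn: `CC[CH:6]=[N+:2]=[N-:3].CN(C)[CH:1]=[CH2:8]>>CC[C@@H:6]1[N:2]=[N:3][CH2:8][C@@H:1]1N(C)C`. The step drawn here, read from left to right, is a 1,3-dipolar cycloaddition of a diazo compound to an alkene. The left side holds two molecules. In the diazo compound, C6 bears the ethyl group and one hydrogen and is double-bonded to N2, which carries a positive formal charge; N2 is joined to the terminal N3, which carries a negative formal charge. In the alkene, C1 bears the dimethylamino group and one hydrogen, and C8 is a methylene end, double-bonded to C1. The right side holds one neutral molecule with a ring of five atoms, in the sequence C6, N2, N3, C8, C1. Two bonds are new: C6-C1 forms between the diazo carbon and the amino-bearing carbon, and N3-C8 forms between the terminal nitrogen and the methylene end. C6-N2 drops to a single bond, and C1-C8 drops to a single bond. N2 and N3 carry no formal charge in the product. The ethyl group stands on C6 and the dimethylamino group on the neighbouring ring carbon C1, and each of these two carbons is drawn as a stereocentre with one hydrogen. Reaction energies are differences between the separate, relaxed molecules of the two sides; one set of geometries, optimised at B3LYP-D3(BJ)/def2-SVP, serves both levels; the energies are electronic, in the gas phase. For this step the calculation gives a reaction energy of -28.1 kcal/mol at B3LYP-D3(BJ)/def2-SVP and of -34.9 kcal/mol at ωB97M-V/def2-TZVP; that is a shift of -6.8 kcal/mol. For this class (719 counted steps), the median shift is -5.9 kcal/mol and eight of ten fall between -7.4 kcal/mol and -4.4 kcal/mol; this step, one of those counted, lies inside that span. On a further step of the class, the estimate of the reaction energy at ωB97M-V/def2-TZVP is the value at B3LYP-D3(BJ)/def2-SVP less 5.9 kcal/mol; the margin is 1.5 kcal/mol, as far as that span reaches from the median; it is the shift's spread that the margin measures: how near either level comes to the true value is another matter. This step by the rule: -28.1 kcal/mol less 5.9 kcal/mol comes to -34.0 kcal/mol; at ωB97M-V/def2-TZVP the calculation gives -34.9 kcal/mol; the difference, 0.9 kcal/mol, is inside the margin.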